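`Clc1ccc(C[C@@H]2COc3cc(Cl)cc(Cl)c3[C:5]2=[O:1])cc1.[RuH:3]1<-2<-3<-4<-5<-6(<-[NH:4](C)CC[O]1)<-[c]1(C)[cH]2[c]6(C)[cH]3[c]5([cH]14)C`

I start with what touches the metal. H3 sits directly on Ru3, and N4, also on Ru3, carries H4, a methyl group and a tether. Here is the step, with the chromanone as the partner: `Clc1ccc(C[C@@H]2COc3cc(Cl)cc(Cl)c3[C:5]2=[O:1])cc1.[RuH:3]1<-2<-3<-4<-5<-6(<-[NH:4](C)CC[O]1)<-[c]1(C)[cH]2[c]6(C)[cH]3[c]5([cH]14)C>>Clc1ccc(C[C@@H]2COc3cc(Cl)cc(Cl)c3[C@@H:5]2[OH:1])cc1.[Ru:3]<-1<-2<-3<-4<-56(<-[c]7(C)[cH]1[c]2([cH]5[c]3(C)[cH]74)C)[O]CC[N:4]6C`

In the starting complex Ru3 holds mesitylene and an amino alkoxide. The tether from N4 ends at the oxygen on Ru3, which completes a chelate ring, and the aromatic ring sits on Ru3 through all its carbons, with methyl groups on alternate positions. Both geometries and energies were taken from a neural network potential named OrbMol v2. Now the partner. Its ketone C5-O1 belongs to the oxygen-containing ring, which is fused to a dichlorinated benzene ring, and the stereocentre next to C5 carries a chlorobenzyl group. On the metal side, Ru3 and N4 are bonded, with H3 on the former and H4 on the latter. As the drawing has it, C5-H3 and O1-H4 form, and Ru3-H3 and N4-H4 break. The drawing shows a transfer of two hydrogens, one from ruthenium and one from nitrogen, to a carbonyl group.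

The drawing leaves a few things open, and I want them written down. Do the partners stay together? Which way round does the chromanone sit against the metal fragment? How far has each hydrogen travelled at the saddle point? Do the two hydrogens cross together, or does one go first?

Now the shape, point by point. Before the step, the drawing writes the partner and the metal fragment apart. At the start and at the end the two drawn molecules form a single complex. The aromatic ring on C5 faces the ring ligand of Ru3, and the opposite arrangement was not computed. After the step, C5 is a new stereocentre carrying an alcohol group, and N4 keeps only Ru3, its methyl group and the tether. No bond lengths are given for the start and the end, as too few were checked.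

Then the saddle point, where the real action is. At the transition state the hydride lies nearer to carbon than to the metal but still bridges both, and the proton is on the move. C5-H3 reads 1.19 Å at the transition state, and Ru3-H3 is 2.03 Å in the transition state. At the transition state O1-H4 reads 1.40 Å, and N4-H4 comes to 1.13 Å at the saddle point. At the transition state the angle Ru3-H3-C5 comes to 150°, and the angle N4-H4-O1 measures 171° at the transition state. O1-C5 is 1.32 Å at the saddle, and at the transition state Ru3-N4 measures 2.12 Å. One last look at the timing question: the path runs through to the alcohol, and it is less sure that no ion pair, with the hydride alone moved, lies on the way behind a saddle point of its own.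

Now the energies. OrbMol v2 approximates ωB97M-V/def2-TZVPD; a small network taught at this level on similar steps corrected its electronic energies. Electronic energies include no zero-point energy, while a hydrogen moves in this step. Numbers mean gas-phase electronic energy, measured from the first minimum. The step costs a barrier that comes to 12.4 kcal/mol. The barrier is counted from one conformer and arrangement of the partners, and a lower one is not ruled out. The end lies 3.3 kcal/mol above the start. The end state then faces a return barrier of 9.1 kcal/mol. Only this one step of the cycle was calculated.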